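Look at what sits around the reacting atoms in `COC[C:8]#[N+:9][N-:7][C:6](C1CC1)=[O:2]>>COC[c:8]1[n:9][n:7][c:6](C2CC2)[o:2]1`. On the left, C8 carries a methoxymethyl group and is drawn with a triple bond to N9, which bears the formal positive charge. The neighbour of N9 is N7, with the formal negative charge. N7 is attached to C6, and C6 carries a cyclopropyl ring and the carbonyl oxygen O2. Which atoms have to meet? O2 and C8 do: C8-O2 is the new bond, and it joins the two ends of the chain O2, C6, N7, N9, C8. The product's ring has five atoms: one oxygen, two nitrogens and two carbons.

As drawn, from left to right, this step is a ring closure of an N-acyl nitrile imine to a 1,3,4-oxadiazole.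

Now two questions for you. How high is the barrier to this closure? And does your answer change with the kind of energy you quote?

Energies are given in electronic energy at ωB97M-V/def2-TZVP//B3LYP-D3(BJ)/def2-SVP in the gas phase and a barrier is counted from the reactant at its lowest located minimum, unless something else is named. For this step, the calculation arrives at a barrier that comes to 5.3 kcal/mol above the reactant at its lowest located minimum, in electronic energy at ωB97M-V/def2-TZVP//B3LYP-D3(BJ)/def2-SVP in the gas phase.

Now leave the bare electronic energy behind. What happens once the zero-point term comes in? You get a barrier that comes to 4.7 kcal/mol above the reactant at its lowest located minimum, in electronic energy with zero-point energy at ωB97M-V/def2-TZVP//B3LYP-D3(BJ)/def2-SVP in the gas phase.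

Enthalpy is the next kind. The enthalpy of activation is the enthalpy of the saddle point minus that of the reactant, with zero-point and thermal energy included in both. For this ring closure you find a barrier that comes to 4.2 kcal/mol above the reactant at its lowest located minimum, in enthalpy at ωB97M-V/def2-TZVP//B3LYP-D3(BJ)/def2-SVP in the gas phase.

And free energy? With every mode treated as harmonic, the step has a barrier that comes to 5.2 kcal/mol above the reactant at its lowest located minimum, in free energy (harmonic, 1 atm) at ωB97M-V/def2-TZVP//B3LYP-D3(BJ)/def2-SVP in the gas phase. Change the treatment of the low modes and you read a barrier that comes to 5.1 kcal/mol above the reactant at its lowest located minimum, in free energy (low modes after Grimme, 1 atm) at ωB97M-V/def2-TZVP//B3LYP-D3(BJ)/def2-SVP in the gas phase.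

The standard state is the final switch. The harmonic treatment now yields a barrier that comes to 5.2 kcal/mol above the reactant at its lowest located minimum, in free energy (harmonic, 1 M) at ωB97M-V/def2-TZVP//B3LYP-D3(BJ)/def2-SVP in the gas phase. The Grimme treatment yields a barrier that comes to 5.1 kcal/mol above the reactant at its lowest located minimum, in free energy (low modes after Grimme, 1 M) at ωB97M-V/def2-TZVP//B3LYP-D3(BJ)/def2-SVP in the gas phase.

Where does the step lead?

The closure has a reaction energy that comes to -29.1 kcal/mol between the minima at the two ends of the path, in electronic energy at B3LYP-D3(BJ)/def2-SVP in the gas phase.

It also has a reaction energy that comes to -38.8 kcal/mol between the minima at the two ends of the path, in electronic energy at ωB97M-V/def2-TZVP//B3LYP-D3(BJ)/def2-SVP in the gas phase.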